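The methoxy member: `Br[C:3]#[N+:5][O-:9].CO[C:7]1=[CH:2]CCC1=O>>CO[C@:7]12C(=O)CC[C@H:2]1[O:9][N:5]=[C:3]2Br`. The methyl member: `Br[C:3]#[N+:5][O-:9].C[C:7]1=[CH:2]CCC1=O>>C[C@@:7]12C(=O)CC[C@@H:2]1[O:9][N:5]=[C:3]2Br`. The pair shown is made of two reactions of a single class: from left to right as drawn, a 1,3-dipolar cycloaddition of a nitrile oxide to an alkene each time.

One change separates them: the group on C7 is a methoxy group in the methoxy member and a methyl group in the methyl member. Left-hand side, both members: two molecules. One is the bromo nitrile oxide, the open chain of C3, N5 and O9, with bromine on C3, a triple bond C3-N5, and formal charges on N5 and O9. The other is a five-membered carbon ring holding a ketone and the double bond C7-C2, with C7 the ring atom bonded to the ketone carbon. Right-hand side, both members: one molecule with two rings. C3-C7 forms and O9-C2 forms. C3-N5 drops to a double bond, C7-C2 drops to a single bond, and the formal charges are gone. No bond between two atoms is lost. The new five-membered ring runs C7, C3, N5, O9, C2 and shares C7-C2 with the carbon ring. The changed group stands directly on C7, an atom whose bonds change, on both sides: a double-bond carbon on the left, and on the right a ring-fusion carbon bonded to C3.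

What is compared throughout is the electronic reaction energy in the gas phase; both reaction energies are defined alike: the difference between the separate, relaxed molecules of the two sides, with the left-hand side subtracted; the same structures, those optimised at B3LYP-D3(BJ)/def2-SVP, are used at both levels; reaction energies are ranked with their signs, the more negative being the lower, and not ranked at 1.0 kcal/mol or less apart. At B3LYP/def2-SVP, -31.6 kcal/mol is computed as the reaction energy of the methoxy member, -36.5 kcal/mol as that of the methyl member; the methyl member's reaction energy is the lower of the two, by 4.9 kcal/mol. At B3LYP-D3(BJ)/def2-SVP the methoxy member shows a reaction energy of -40.7 kcal/mol, the methyl member one of -45.2 kcal/mol: a difference of 4.5 kcal/mol, and the methyl member lies lower. On paper, the methyl member's reaction forwards and the methoxy member's backwards add up to an exchange, whose energy is the methyl member's reaction energy less the methoxy member's. Between B3LYP/def2-SVP and B3LYP-D3(BJ)/def2-SVP the shifts in reaction energy are -9.1 kcal/mol for the methoxy member, -8.7 kcal/mol for the methyl member; that takes the difference from -4.9 kcal/mol to -4.5 kcal/mol: a change of 0.4 kcal/mol. For this class the count runs over 865 pairs, which draw on 961 reactions: one reaction energy shifts by 7.4 kcal/mol and a pair's difference by 0.6 kcal/mol (median sizes); in eight pairs out of ten the difference changes by 1.3 kcal/mol at most; a lower member can be named at B3LYP/def2-SVP in 597 pairs: at B3LYP-D3(BJ)/def2-SVP the same member is lower in 528, the other in 8, and the call is too close in 61; this pair was itself counted. On a further pair from this class, carry the difference at B3LYP/def2-SVP over unchanged; eight times out of ten the difference at B3LYP-D3(BJ)/def2-SVP lies within 1.3 kcal/mol of that; the lower member stays the lower in 528 of 597 pairs that can be ranked; one reaction energy alone shifts by 7.4 kcal/mol in the median, at least double the 0.6 kcal/mol of a difference; the counts compare one setting with the other and give no verdict on either level. Held against that rule, this pair's difference changes by 0.4 kcal/mol, within the rule's 1.3 kcal/mol; at B3LYP/def2-SVP as at B3LYP-D3(BJ)/def2-SVP, the lower reaction energy belongs to the methyl member.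

How often such an estimate holds was counted on some computed cases of the class; for further cases it may hold less often.

With the geometries unchanged, a better level, ωB97M-V/def2-TZVP, gives reaction energies of -48.3 kcal/mol for the methoxy member and -52.5 kcal/mol for the methyl member.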